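What happens when this sulfine meets this vinyl ketone, and how high is the barrier?

Start with the drawing: `[CH2:3]=[S+:7][O-:2].O=C(c1ccco1)[CH:6]=[CH2:4]>>O=C(c1ccco1)[C@@H:6]1[O:2][S:7][CH2:3][CH2:4]1`. The step drawn here, read from left to right, is a 1,3-dipolar cycloaddition of a sulfine (a thiocarbonyl oxide) to an alkene.

In the sulfine, C3 is a methylene end, carrying two hydrogens and joined by a double bond to S7. S7 is drawn with a positive formal charge and O2 with a negative one, and O2 is bonded to S7 alone. The atoms C3, S7 and O2 therefore make a chain of three, with a carbon at one end and an oxygen at the other. The second molecule is a ketone with a vinyl group on one side of its carbonyl and a furan ring on the other, the ring joined through the carbon next to its own oxygen. In the vinyl group, C4 is a methylene end bearing two hydrogens, and C6 bears one hydrogen and the carbonyl carbon. The carbonyl carbon thus stands between C6 and the furan ring.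

Now the bonds. The carbon end of the chain meets the methylene end of the alkene, and the new bond C3-C4 forms. The oxygen end meets the carbon that bears the carbonyl, and the new bond O2-C6 forms. C3-S7 drops to a single bond, and C4-C6 drops to a single bond. New in the product is a saturated ring of five atoms: C6, O2, S7, C3 and C4. S7 and O2 now carry no formal charge, and C6 bears O2, C4, one hydrogen and the furyl ketone carbon.

Geometries from B3LYP-D3(BJ)/def2-SVP; on them electronic energies in the gas phase, barriers from the separated molecules. Between M06-2X/def2-TZVP and ωB97M-V/def2-TZVP this step's barrier moves by +0.9 kcal/mol: from 13.9 kcal/mol to 14.8 kcal/mol. The class's own record, 423 steps computed alike: a median move of +0.3 kcal/mol, eight of ten from -0.3 kcal/mol to +0.8 kcal/mol: this step lies over the upper end of that span. Between M06-2X/def2-TZVP and ωB97M-V/def2-TZVP the class's median move is small, +0.3 kcal/mol: on a next step of this class computed alike it is the allowance that counts: 0.6 kcal/mol around the barrier at M06-2X/def2-TZVP with the median added, as in eight of ten or more of these steps. Tried on this step: 14.2 kcal/mol expected, 14.8 kcal/mol found at ωB97M-V/def2-TZVP: off by 0.6 kcal/mol, inside the allowance.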